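Let us start with what is on the board. One partner is `C[C:7](=[O:2])O`: its carboxyl carbon C7 carries a methyl group, a hydroxyl group and the doubly bonded oxygen O2. The other is `C[CH:3]1C[NH:9]1`, a three-membered ring in which the nitrogen N9 bears the hydrogen H9 and is joined to C3, the ring carbon that carries a methyl group. The product is `C[CH2:3]C[N:9]1[O:2][C:7]1(C)O`. In it C7, O2 and N9 make up a new three-membered ring, C7 keeps its methyl and hydroxyl groups, and the old ring has become an open propyl chain on N9.

We write the bonds underneath. C7-N9 forms, N9-O2 forms and C3-H9 forms. N9-H9 breaks and C3-N9 breaks. C7-O2 drops to a single bond. Every one of these but the last touches N9 or the hydrogen it gives away.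

What would one say with only these drawings in hand? A forecaster reasoned that the lone pair on N9 would go for C7 at the start. It expected the ring opening at C3, the shift of H9 onto C3 and the closure of O2 onto N9 to come only afterwards. So C7-N9 should change before C3-H9, and the path through its one transition state should run in two stages. The forecaster thought the product would lie above the starting complex, so that the transition state should be late. With so many bonds reorganising, and a nitrogen-oxygen bond to be made, the forecaster expected a very high barrier.

Now we walk along the path. We note two conventions in the corner of the board: barriers are counted from the complex of the two partners; unless something else is named they are given in electronic energy, in the gas phase, at B3LYP-D3(BJ)/def2-SVP, and the bond orders are of Wiberg's kind, in the IAO basis.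

At the reactant end we look at where N9 stands relative to C7 and O2, and at whether the old ring and the bond to H9 are still what the drawing shows: at 1% of the stretch of the path in which the bonds change the electronic energy at B3LYP-D3(BJ)/def2-SVP in the gas phase is 11.0 kcal/mol above the complex of the two partners, with C3-H9 at 2.10 Å (bond order 0.00), C7-N9 at 2.14 Å (0.16), N9-O2 at 2.60 Å (0.06), N9-H9 at 1.02 Å (0.91), C3-N9 at 1.45 Å (0.97).

Next we go to the top of the profile and look at the same five bonds, above all at H9 between its two partners: at 69% of that stretch the energy is 79.7 kcal/mol, with C3-H9 at 1.35 Å (bond order 0.42), C7-N9 at 1.56 Å (0.76), N9-O2 at 2.08 Å (0.31), N9-H9 at 1.26 Å (0.48), C3-N9 at 1.94 Å (0.36).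

Where on the path is that top? The transition state comes at 69% of the stretch of the path in which the bonds change. On its character, the blind forecast that the transition state would be late does not hold: judged by how far the bond changes have come, the transition state is central.

Which bond moves when? We take the bond from N9 to the carboxyl carbon and the new bond to hydrogen. C7-N9 is half changed at 27% of the stretch of the path in which the bonds change, and C3-H9 is half changed at 71% of that stretch. The sequence of these two: the blind forecast that C7-N9 would change before C3-H9 along the path holds: along the path C7-N9 changes before C3-H9. For the other two bonds at nitrogen that the calculation can place against C7-N9, along the path C7-N9 changes before N9-O2, and along the path C7-N9 changes before N9-H9.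

Does that make separate episodes of the path? The blind forecast that the path would run in two stages does not hold: the path has a single stage.

How high is the climb? The path's own top corresponds to a barrier in electronic energy above the complex of the two partners at B3LYP-D3(BJ)/def2-SVP in the gas phase that comes to 79.7 kcal/mol. A single-point energy on the same geometries yields a barrier in electronic energy above the complex of the two partners at ωB97M-V/def2-TZVP//B3LYP-D3(BJ)/def2-SVP in the gas phase that comes to 82.6 kcal/mol. As to the height, the blind forecast of 66.0 kcal/mol for the barrier in electronic energy above the complex of the two partners at B3LYP-D3(BJ)/def2-SVP in the gas phase came out 13.7 kcal/mol too low.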